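On seeing `[C@]12(/C(C[C@H](C2(C)C)CC1)=N/C[CH2:8][N:5]1CCCCC1)C.O=C1c2ccccc2C([N:7]1[O:3])=O>>C1(/[C@@]2(CC[C@@H](C2(C)C)C1)C)=N\C[CH:8][N:5]1CCCCC1.[OH:3][N:7]1C(=O)c2ccccc2C1=O`, the forecaster thought that the oxygen radical O3 would take H8 from C8 and leave a carbon radical next to N5. The forecaster had the structures, the changing bonds, the method and what was asked, but no number. In kind, the step is a hydrogen atom transfer to the phthalimide N-oxyl radical.

Let us read the board ourselves for a moment. C8 is a methylene carbon bonded to N5 of the piperidine ring, and O3 is bonded to N7 of the imide ring.

The forecaster reasoned that the amine nitrogen would be the key group. It argued that the lone pair on N5 would overlap with the breaking bond and then with the half-filled orbital on C8. It expected that overlap to weaken C8-H8 well below an ordinary bond of its kind. The forecaster thought that the oxygen-hydrogen bond made in the product would be only moderately strong. It reasoned that the electrophilic oxyl oxygen should attack an electron-rich position at C8. The forecaster argued that charge transfer toward the imide should lower the barrier. Against that, the forecaster reasoned that the partners would lose some of their mutual attraction at the saddle point. It assumed that the lone pair would need proper alignment. The forecaster judged these pulls together to guess one figure for the barrier.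

For the geometry, the forecaster expected the hydrogen roughly in the middle, with both bonds stretched. It reasoned that a carbon-hydrogen bond would run longer than an oxygen-hydrogen bond, so C8-H8 should stay the longer of the two. It expected a marginally late position on top of that.

Now we turn to the calculation, and we fix the frame: numbers mean gas-phase electronic energy, counted from the partners' complex. Structures and energies were produced by OrbMol v2, which is a neural network potential. The potential was trained to match ωB97M-V with def2-TZVPD. A small network trained on related steps at the potential's target DFT level corrected the electronic energies.

How high is the step? We read a barrier that comes to 12.4 kcal/mol for it. The blind forecast of 9.0 kcal/mol for the barrier lay 3.4 kcal/mol too low. Next on the board comes a reaction energy of 2.3 kcal/mol from start to end of the path, with the products together as one complex. The barrier is counted from a single arrangement and conformer of the partners, and a lower one is not ruled out.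

Now the geometry, and we begin with two bonds beside the transferring hydrogen. On the carbon side we write down C8-N5 measuring 1.46 Å at the path's start, C8-N5 measuring 1.40 Å in the transition state and C8-N5 measuring 1.38 Å at the path's end. On the oxygen side we write down N7-O3 measuring 1.25 Å at the path's start, N7-O3 measuring 1.32 Å at the transition state and N7-O3 measuring 1.36 Å in the path's last minimum.

That leaves the hydrogen itself. The breaking bond shows a C8-H8 separation of 1.10 Å at the reactant end of the path and C8-H8 measuring 1.23 Å in the transition state. The forecast of 1.29 Å for C8-H8 lay 0.06 Å too long. On the forming bond we have H8-O3 at 1.00 Å at the path's product end and H8-O3 measuring 1.38 Å at the transition state. The guess of 1.21 Å for H8-O3 came out 0.17 Å too short. By both lengths the hydrogen sits earlier than forecast, with C8-H8 the shorter of the two bonds rather than the longer. Electronic energies contain no zero-point energy, while a hydrogen moves in this step.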